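Question: how far along its path does the saddle point of this step lie, and where does that position stand among the steps of its class?

At the reactant end of the path, before any bond has started to change, the molecule is `CCO[C@H:9]1[CH2:6][C:2](c2ccccc2)=[N:7]1`; the path ends at `CCO/[CH:9]=[N:7]\[C:2](c1ccccc1)=[CH2:6]`. As drawn, from left to right, this step is a four-electron ring opening of a 1-azetine.

The reactant contains a four-membered ring of three carbons and one nitrogen. Going round it, C9 is joined to C6, C6 to C2, C2 to N7, and N7 back to C9. The ring has one double bond, C2-N7, and its other three bonds are drawn single. C9 is the saturated ring carbon bonded to nitrogen: it bears an ethoxy group, attached through oxygen, and one hydrogen, and it is drawn as a stereocentre. C6 is a methylene group with two hydrogens, and it stands between C9 and C2. C2 bears a phenyl group and no hydrogen. N7 bears no substituent and has C2 and C9 as its two neighbours.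

The bond that breaks therefore joins a carbon bearing oxygen, C9, to a carbon bearing hydrogens alone, C6. The phenyl group sits next to that bond, on C2, the other neighbour of C6. The ethoxy oxygen sits directly on one of its two carbons.

Reading across to the product, C6-C9 breaks, and it is the one bond lost in this step. No new bond appears between atoms that were apart in the reactant; the remaining changes are changes of order along the chain that is left. C6-C2 rises to a double bond, so C6 becomes a terminal methylene carbon. N7-C9 rises to a double bond. C2-N7 drops to a single bond.

The product is an open chain of four atoms, C6, C2, N7 and C9 in that sequence, with a double bond at each end and the nitrogen in the chain. Among these four atoms the drawn double bonds number one in the reactant and two in the product. The substituents stay on their atoms: the phenyl group on C2, and the ethoxy group and the hydrogen on C9. The ethyl part and the phenyl ring take no part in the drawn bond changes.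

Energies are electronic, at B3LYP-D3(BJ)/def2-SVP in the gas phase, counted from the minimum at the reactant end of the path; how far a bond has come means the share made of its change in Wiberg bond order between the path's two ends. The barrier comes to 35.4 kcal/mol, the reaction energy to -10.8 kcal/mol. The saddle point in numbers: C6-C9 2.16 Å (bond order 0.49). At the saddle point the breaking bond has come 51% of its way; its class, 284 steps computed alike, has a median of 46%, with eight of ten from 44% to 50%: this step lies at the upper edge of that span, within a point of its end. These steps split at their median reaction energy, -6.2 kcal/mol: the more downhill half has its saddle points at a median of 45%, the other half at 47%: in this class the bonds have come less far at the saddle points of the more downhill steps; this step is of the more downhill half. Three classes, computed alike and ordered by their median reaction energies, each with that median and, behind it, the median of how far the bonds have come at its saddle points: 223 steps of the kind a 1,3-dipolar cycloaddition of a nitrone to an alkyne: -43.3 kcal/mol, 31%; 43 steps of the kind a 4 pi electrocyclic ring closure of a pentadienyl cation: -19.5 kcal/mol, 29%; this step's own class, 284 steps: -6.2 kcal/mol, 46%. On a next step of this step's class allow for 4 points to either side of the class's median: eight of ten or more of its steps lie within that; less far the more downhill that next step is.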